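At the reactant end of the path, before any bond has started to change, two separate partners are present, each with every bond it is drawn with. The step as drawn is `CC(C)/[CH:4]=[S+:8]/[O-:6].NC(=O)[CH:2]=[CH2:9]>>CC(C)[C@H:4]1[S:8][O:6][CH2:9][C@@H:2]1C(N)=O`.

As drawn, from left to right, this step is a 1,3-dipolar cycloaddition of a sulfine (a thiocarbonyl oxide) to an alkene.

What is the sulfine, atom by atom? It is `CC(C)/[CH:4]=[S+:8]/[O-:6]`, and its reacting part is a chain of three atoms: C4, S8 and O6. C4 is doubly bonded to S8, and S8 is singly bonded to O6. S8 carries a formal positive charge, and O6 carries a formal negative charge. C4 bears one hydrogen and an isopropyl group, joined through the branching carbon of that group. S8 and O6 bear no other group.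

What does the alkene bring? It is `[CH2:9]=[CH:2]C(N)=O`, with a double bond between C2 and C9. C9 is a methylene end, with two hydrogens and no other group. C2 bears one hydrogen and a primary amide group, joined through the carbonyl carbon. The carbonyl carbon, its oxygen and its nitrogen stand next to the reacting atoms and are not among them.

Which new bonds does the drawing ask for? Two bonds form, each joining an end of the three-atom chain to an end of the alkene. C4-C2 is a new bond between the carbon with the isopropyl group and the carbon with the amide group. O6-C9 is a new bond between the oxygen and the methylene end.

What becomes of the bonds already there? C4-S8 drops to a single bond. C2-C9 drops to a single bond. S8-O6 is drawn as a single bond on both sides of the arrow. S8 and O6 carry no formal charge in the product.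

What does the product look like? It is `CC(C)[C@H:4]1[S:8][O:6][CH2:9][C@@H:2]1C(N)=O`, a saturated five-membered ring that runs from C4 through S8, O6, C9 and C2 and back to C4. Sulfur and oxygen are neighbours in this ring. C4 keeps its hydrogen and its isopropyl group, C2 keeps its hydrogen and its amide group, and C9 is now a methylene group between O6 and C2. C4 and C2 are both drawn as stereocentres.

What shape do the reacting atoms take between the two ends of the path? At the saddle point they form a ring of five atoms, and its shape is exo, with the amide carbonyl group s-trans to the C2-C9 double bond.

How far a bond has come means the share that it has made of its change in Wiberg bond order between the path's two ends; energies are electronic, at B3LYP-D3(BJ)/def2-SVP, in the gas phase, counted from the complex of the two partners. 16.3 kcal/mol up to the saddle point, -35.2 kcal/mol from end to end of the path. The saddle point has C4-C2 at 2.29 Å (bond order 0.33) and O6-C9 at 2.02 Å (bond order 0.40).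

On the mean the two forming bonds have come 38% of their way at the saddle point; the 299 steps of its class computed alike show a median of 37%, eight of ten between 33% and 39%: this step lies at the upper edge of that span, within a point of its end. Halved at the median of their reaction energies, -30.6 kcal/mol, these steps show a median of 36% at the saddle points of the more downhill half and of 38% in the other half: in this class the bonds have come less far at the saddle points of the more downhill steps; this step is of the more downhill half. Its class beside two others computed alike, in the order of their median reaction energies; each gives that median and the median of how far the bonds have come at the saddle points: a retro-Diels-Alder loss of dinitrogen from a 3,6-dihydropyridazine to a diene, 274 steps: -31.5 kcal/mol, 38%; this step's class, 299 steps: -30.6 kcal/mol, 37%; a loss of carbon dioxide from a 1,3,4-oxathiazol-2-one to a nitrile sulfide, 44 steps: +8.6 kcal/mol, 62%. In this step's class the bonds have come within 4 points of the class's median in eight of ten or more of the steps: so much to allow for on a next step of the class; less far the more downhill that next step is. A basis as small as def2-SVP describes oxidised sulfur poorly. With the geometries unchanged, a better level, ωB97M-V/def2-TZVP, gives this step a barrier of 23.7 kcal/mol and a reaction energy of -29.7 kcal/mol. At ωB97M-V/def2-TZVP the median reaction energy for this step's class would be about -27 kcal/mol in place of -30.6 kcal/mol. At ωB97M-V/def2-TZVP the median reaction energy for the loss of carbon dioxide from a 1,3,4-oxathiazol-2-one to a nitrile sulfide would be about +18 kcal/mol in place of +8.6 kcal/mol.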